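`COc1ccc([C:8]#[N+:7][CH2-:2])cc1.C[C:5]#[CH:6]>>COc1ccc([C:8]2=[N:7][CH2:2][CH:6]=[C:5]2C)cc1`

`COc1ccc([C:8]#[N+:7][CH2-:2])cc1.CS[C:5]#[CH:6]>>COc1ccc([C:8]2=[N:7][CH2:2][CH:6]=[C:5]2SC)cc1`

The two reactions shown share their class: either one, taken from left to right as drawn, is a 1,3-dipolar cycloaddition of a nitrile ylide to an alkyne.

The methyl member and the methylthio member share one left-hand partner, a nitrile ylide with a para-methoxyphenyl group on C8 and a methylene end at C2, the two carbons linked through N7; C2 carries a formal negative charge and N7 a formal positive one. The other left-hand partner in each reaction is a terminal alkyne, with its triple bond between C5 and C6 and a hydrogen on C6. On the right-hand side of each reaction stands one molecule with no formal charges. That molecule contains a five-membered ring. Its ring atoms, in sequence, are C8, N7, C2, C6 and C5. Two bonds form, C8-C5 and C2-C6, and these are the bonds that the right-hand side has and the left-hand side has not. No connection between two atoms is gone. C5-C6 is drawn triple on the left-hand side and double on the right-hand side, and the carbon-nitrogen bond at C8 is likewise drawn triple on the left and double on the right. The one group that is changed is the substituent on C5: a methyl group in the methyl member, and a methylthio group, attached through sulfur, in the methylthio member. On both sides this group stands directly on C5, an atom whose bonds change: on the left-hand side an alkyne carbon, on the right-hand side a ring carbon bonded to C8 and C6.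

Either member's reaction energy is a difference between the separate, relaxed molecules of the two sides: right-hand side less left-hand side; the four reaction energies are computed at B3LYP-D3(BJ)/def2-SVP for the gas phase; two reaction energies within 1.0 kcal/mol of each other are too close to call; otherwise the more negative one is named as the lower; neither kind of energy has structures of its own: structures and harmonic frequencies are those of B3LYP-D3(BJ)/def2-SVP; each free energy is that of ideal gases at 1 atm and 298.15 K; a product that is one molecule has less free motion than the two reactants had, and only the free energy counts that loss of entropy.

In electronic energy, -89.4 kcal/mol is computed as the reaction energy of the methyl member, -93.3 kcal/mol as that of the methylthio member: the methylthio member is lower in reaction energy by 3.9 kcal/mol.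

For the reaction energy in free energy the calculation returns -70.7 kcal/mol for the methyl member and -73.7 kcal/mol for the methylthio member: the methylthio member is lower in reaction energy by 3.0 kcal/mol.

The difference, the methylthio member's reaction energy less the methyl member's, is itself a reaction energy: that of a formal exchange, the methylthio member's reaction run forwards and the methyl member's run backwards.

On going from electronic energy to free energy the reaction energy of the methyl member shifts by +18.7 kcal/mol, the one of the methylthio member by +19.6 kcal/mol; that takes the difference from -3.9 kcal/mol to -3.0 kcal/mol: a change of 0.9 kcal/mol.

Within the class (175 counted pairs from 187 reactions), a pair's difference changes by a median of 0.4 kcal/mol, against 19.3 kcal/mol for a reaction energy alone, both as sizes; in eight pairs out of ten the change is 0.8 kcal/mol or less; 99 pairs can be ranked in electronic energy, and in free energy the ranking is unchanged in 82, reversed in none and lost, as too close, in 17; this pair was itself counted.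

Given a further pair from this class, carry the difference in electronic energy over unchanged; eight times out of ten the difference in free energy lies within 0.8 kcal/mol of that; the ranking is kept in 82 of 99 ranked pairs; the 0.4 kcal/mol of a difference compares with 19.3 kcal/mol for a reaction energy on its own: at least double; agreement between the two settings is counted; the accuracy of the harmonic treatment is a separate matter.

Carried over unchanged, this pair's difference would be off by 0.9 kcal/mol, outside the 0.8 kcal/mol allowed; and the methylthio member keeps the lower reaction energy from electronic energy to free energy.

How often such an estimate holds was counted on some computed cases of the class; for further cases it may hold less often.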